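On a drawing like this I look at what hangs on the ring before anything else. The ring is `CC(=O)O[C:1]1=[C:2](C)[CH2:8][O:6][C:7](=O)[CH2:3]1`, six atoms with one ring double bond, C1-C2. C1 carries an acetoxy group through its oxygen, and C2 carries a methyl group. Next to C1 stands the methylene carbon C3, and next to C2 stands the methylene carbon C8. C3 is tied to the carbonyl carbon C7, C8 is tied to the ring oxygen O6, and O6 is tied to C7, so the ring closes through an ester link.

The step as drawn is `CC(=O)O[C:1]1=[C:2](C)[CH2:8][O:6][C:7](=O)[CH2:3]1>>CC(=O)O[C:1]([C:2](C)=[CH2:8])=[CH2:3].O=[C:7]=[O:6]`. As drawn, from left to right, this step is a retro-hetero-Diels-Alder loss of carbon dioxide from a 3,6-dihydro-2-pyranone to a diene.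

Reading the two sides against each other, two bonds break: C3-C7 and C8-O6. C1-C2 drops to a single bond. C3-C1 rises to a double bond, and so does C2-C8. That gives a diene with two methylene ends, C3 and C8, and the acetoxy group and the methyl group keep their places on C1 and C2. O6-C7 gains double-bond character, and C7 leaves with both its oxygens as carbon dioxide.

With these structures in hand, one would expect the ring to come apart in a single pass through one transition state. The forecaster reasoned that C8-O6 should lengthen first because it judged that bond the more polar and the weaker. It expected the carboxyl oxygen to carry negative character stabilised by the carbonyl at C7. The positive character across C8, C2 and C1 should be eased by the lone pair of the acetoxy oxygen, and the methyl on C2 should help as well. C3-C7 was thought to lag and to finish breaking later. The forecaster reasoned that both bonds must already be stretched at the top, so it judged the transition state to be central. The forecaster reasoned that loss of carbon dioxide from such a ring should need forcing conditions, and it expected the substituents on the forming diene to keep the barrier under that of unsubstituted cases.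

Now the path itself, with two things to settle: how high it goes, and in what order the ring gives way. What follows is electronic energy at B3LYP-D3(BJ)/def2-SVP in the gas phase wherever nothing else is named, with each barrier counted from the minimum at the reactant end of the path. The bond orders are of Wiberg's kind, in the IAO basis.

The two lengths to read along the way are C3-C7 and C8-O6, the ring bonds that have to break. At 27% of the stretch of the path in which the bonds change the electronic energy at B3LYP-D3(BJ)/def2-SVP in the gas phase is 31.2 kcal/mol above the minimum at the reactant end of the path, with C3-C7 at 1.57 Å (bond order 0.88), C8-O6 at 1.92 Å (0.62).

Where does the top of the path lie? The transition state comes at 51% of the stretch of the path in which the bonds change. The blind forecast that the transition state would be central holds: judged by how far the bond changes have come, the transition state is central.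

How high is that top? The calculation gives a barrier of 39.4 kcal/mol in electronic energy above the minimum at the reactant end of the path at B3LYP-D3(BJ)/def2-SVP in the gas phase. A second calculation on the same structures gives a barrier of 44.5 kcal/mol in electronic energy above the minimum at the reactant end of the path at ωB97M-V/def2-TZVP//B3LYP-D3(BJ)/def2-SVP in the gas phase. As for the number itself: the blind forecast of 37.0 kcal/mol for the barrier in electronic energy above the minimum at the reactant end of the path at B3LYP-D3(BJ)/def2-SVP in the gas phase lies 2.4 kcal/mol under the calculated value.

Do the two ring bonds go together or one after the other? C8-O6 reaches half of its change at 38% of the stretch of the path in which the bonds change, and C3-C7 reaches half of its change at 63% of that stretch. C8-O6 is further along than C3-C7 at the transition state. On the sequence, the blind forecast that C8-O6 would change before C3-C7 along the path holds: along the path C3-C7 lags behind C8-O6. For the shape of the path, the forecast that the path would run in one stage holds: along the path the bonds change in one stage.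

Past the top, the same two lengths are worth reading once more, now with the carbon dioxide unit coming away from the ring carbons. At 76% of the stretch of the path in which the bonds change the electronic energy at B3LYP-D3(BJ)/def2-SVP in the gas phase is 31.1 kcal/mol above the minimum at the reactant end of the path, with C3-C7 at 2.04 Å (bond order 0.28), C8-O6 at 2.42 Å (0.06).

The point at 76% of that stretch is not the path's end: its energy stands 31.4 kcal/mol above the minimum at the product end of the path. The whole step has a -0.3 kcal/mol reaction energy in electronic energy between the minima at the two ends of the path at B3LYP-D3(BJ)/def2-SVP in the gas phase.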